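Question: how high is the barrier when `[CH2:5]=[C:9](C)[C:8](=[CH2:7])F` adds to `[CH2:6]=[O:3]` to give `CC1=C(F)CCOC1`, and on what does the quoted value depend?

Read the structures as drawn. C9 bears a methyl group and C8 bears a fluorine; the two ends, C5 and C7, are methylene groups. The other partner has a methylene carbon C6 doubly bonded to O3. C7-C6 forms and C5-O3 forms, C8-C9 rises to a double bond, and C7-C8, C9-C5 and C6-O3 each drop to a single bond. The product is a six-membered ring holding one oxygen.

The forecaster reasoned that the methyl group would help the four-carbon partner only slightly. It reasoned that both groups would stay on unsaturated carbons and so should change the balance between the two sides hardly at all. The forecaster expected energy to be released, since two sigma bonds would replace pi bonds. It thought the release should be smaller than for an all-carbon case, because the carbonyl pi bond would be costly to give up and conjugation would be lost.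

For what follows, energies are given in electronic energy at ωB97M-V/def2-TZVP//B3LYP-D3(BJ)/def2-SVP in the gas phase, unless something else is named, and a barrier is counted from the separated molecules. The saddle point then stands at a barrier in electronic energy above the separated molecules at ωB97M-V/def2-TZVP//B3LYP-D3(BJ)/def2-SVP in the gas phase that comes to 22.2 kcal/mol. On this height, the blind forecast of 24.0 kcal/mol for the barrier in electronic energy above the separated molecules at ωB97M-V/def2-TZVP//B3LYP-D3(BJ)/def2-SVP in the gas phase came out 1.8 kcal/mol too high, which counts as a hit. The two sides of the equation differ by a reaction energy in electronic energy between the separate, relaxed molecules of the two sides at ωB97M-V/def2-TZVP//B3LYP-D3(BJ)/def2-SVP in the gas phase that comes to -32.2 kcal/mol. The blind forecast of -23.0 kcal/mol for the reaction energy in electronic energy between the separate, relaxed molecules of the two sides at ωB97M-V/def2-TZVP//B3LYP-D3(BJ)/def2-SVP in the gas phase came out 9.2 kcal/mol too high.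

Now the starting point of the count. With the other zero the calculation finds a barrier in electronic energy above the complex of the two partners at ωB97M-V/def2-TZVP//B3LYP-D3(BJ)/def2-SVP in the gas phase that comes to 23.1 kcal/mol. At the level of the geometries, counted from the complex of the two partners the barrier in electronic energy at B3LYP-D3(BJ)/def2-SVP in the gas phase is 2.4 kcal/mol higher than counted from the separated molecules. One caution: in a basis of this size each partner borrows the other's basis functions once the two are close, which lowers the complex and the transition state by a few kcal/mol against the separated molecules (basis-set superposition).

Next the level of theory: keeping the structures of the saddle point and of the minima on both sides as B3LYP-D3(BJ)/def2-SVP gave them, the barrier in electronic energy above the separated molecules in the gas phase is 16.6 kcal/mol at B3LYP-D3(BJ)/def2-SVP, 16.1 kcal/mol at PBE0-D3(BJ)/def2-TZVP, 21.6 kcal/mol at ωB97X-D/6-311+G(d,p), 22.4 kcal/mol at ωB97X-D/def2-TZVP and 22.2 kcal/mol at ωB97M-V/def2-TZVP. Against the geometry's own level, in electronic energy in the gas phase, the change from B3LYP-D3(BJ)/def2-SVP to PBE0-D3(BJ)/def2-TZVP//B3LYP-D3(BJ)/def2-SVP moves the barrier, counted from the separated molecules, by 0.5 kcal/mol, which counts as about the same. By contrast, in electronic energy in the gas phase, the change from B3LYP-D3(BJ)/def2-SVP to ωB97X-D/6-311+G(d,p)//B3LYP-D3(BJ)/def2-SVP raises the barrier, counted from the separated molecules, by 4.9 kcal/mol. With the other basis, in electronic energy in the gas phase, the change from B3LYP-D3(BJ)/def2-SVP to ωB97X-D/def2-TZVP//B3LYP-D3(BJ)/def2-SVP raises the barrier, counted from the separated molecules, by 5.8 kcal/mol.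

The medium comes at the end. For acetonitrile, going from the gas phase to a conductor-like polarizable continuum model of acetonitrile at B3LYP-D3(BJ)/def2-SVP, in electronic energy, moves the barrier, counted from the separated molecules, by 0.4 kcal/mol, which counts as about the same, and going from the gas phase to the SMD (solvation model based on density) continuum model of acetonitrile at B3LYP-D3(BJ)/def2-SVP, in electronic energy, moves the barrier, counted from the separated molecules, by 1.0 kcal/mol, which counts as about the same. For toluene, going from the gas phase to a conductor-like polarizable continuum model of toluene at B3LYP-D3(BJ)/def2-SVP, in electronic energy, moves the barrier, counted from the separated molecules, by 0.2 kcal/mol, which counts as about the same, and going from the gas phase to the SMD (solvation model based on density) continuum model of toluene at B3LYP-D3(BJ)/def2-SVP, in electronic energy, lowers the barrier, counted from the separated molecules, by 1.1 kcal/mol.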